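`C[SiH:5](C)[CH2:9][C:3](c1ncco1)=[O:4]>>C[SiH:5](C)[O:4][C:3](c1ncco1)=[CH2:9]`

`C[SiH:5](C)[CH2:9][CH:3]=[O:4]>>C[SiH:5](C)[O:4][CH:3]=[CH2:9]`

The pair shown is made of two reactions of a single class: from left to right as drawn, a 1,3-shift of a silyl group from carbon to oxygen each time.

The same four atoms carry the change in both reactions: Si5, C9, C3 and O4. On the left-hand side of the oxazol-2-yl member and of the hydrogen member alike, a dimethylsilyl group stands on the methylene carbon C9, and C9 is joined to the carbonyl carbon C3, with O4 as the carbonyl oxygen. On the right-hand side of each, the silyl group stands on O4, and C9 has become a terminal methylene end. The right-hand side has a bond that the left-hand side lacks: Si5-O4 forms. Si5-C9 is gone. C9-C3 rises to a double bond, and C3-O4 drops to a single bond. The one group that is changed is the substituent on C3: an oxazol-2-yl ring in the oxazol-2-yl member, a hydrogen atom in the hydrogen member. The ring is attached through its carbon between the ring nitrogen and the ring oxygen. On both sides of each reaction, this group stands directly on C3, an atom whose bonds change, and next to C9 and O4, which are bonded to C3. Si5 is separated from C3 by C9 on the left-hand side and by O4 on the right-hand side.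

Two reaction energies within 1.0 kcal/mol of each other are too close to call; otherwise the more negative one is named as the lower; in the solvent model no structure is relaxed again: reactants and products stand as optimised in the gas phase; a reaction energy is, for both members, the difference between the reactant and the product, each at its lowest located minimum, left-hand side subtracted from right-hand side; only the medium changes; the reaction energies stay electronic and at B3LYP-D3(BJ)/def2-SVP. Taken in the gas phase, the reaction energy is -8.5 kcal/mol in the oxazol-2-yl member's case and -9.5 kcal/mol in the hydrogen member's, 1.0 kcal/mol from each other: no lower member is named. The oxazol-2-yl member's reaction energy in a conductor-like polarizable continuum model of toluene amounts to -7.0 kcal/mol, the hydrogen member's to -8.5 kcal/mol: a difference of 1.5 kcal/mol, and the hydrogen member lies lower. Subtracting the oxazol-2-yl member's reaction energy from the hydrogen member's gives the energy of a formal exchange: the hydrogen member's reaction forwards, the oxazol-2-yl member's backwards. The shifts from the gas phase to the conductor-like model of toluene are +1.5 kcal/mol (the oxazol-2-yl member) and +1.0 kcal/mol (the hydrogen member); with its sign, the difference is -1.0 kcal/mol before and -1.5 kcal/mol after the change, 0.5 kcal/mol apart. For this class the count runs over 196 pairs, which draw on 185 reactions: the median sizes are 1.0 kcal/mol for the shift of a reaction energy and 0.2 kcal/mol for the change of a difference; in eight pairs out of ten the change stays at 0.4 kcal/mol or less; ranking is possible in the gas phase for 145 pairs: in the conductor-like model of toluene the ranking comes out the same in 143, opposite in none, too close to call in 2; this pair was itself counted. Looking ahead to the next pair of this class, the difference in the gas phase serves as the estimate in the conductor-like model of toluene, to within 0.4 kcal/mol eight times out of ten; the lower member stays the lower in 143 of 145 pairs that can be ranked; single reaction energies are shifted at least twice as much, 1.0 kcal/mol against 0.2 kcal/mol in the median; what is measured is the change of medium, not the error of the continuum model. This pair: a change of 0.5 kcal/mol in the difference, outside the 0.4 kcal/mol that covers eight pairs in ten; no ranking can be given in the gas phase; in the conductor-like model of toluene the hydrogen member is the lower.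

How often such an estimate holds was counted on some computed cases of the class; for further cases it may hold less often.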